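The bonds that have to be made and broken are read from the two sides of `CC(=O)[CH:1]=[N+:6]=[N-:2].CC[C:3](C)=[CH2:7]>>CC[C@@:3]1(C)[C@@H:1](C(C)=O)[N:6]=[N:2][CH2:7]1`. The step drawn here, read from left to right, is a 1,3-dipolar cycloaddition of a diazo compound to an alkene. The left side holds two molecules. The diazo compound is diazoacetone, with a chain that runs from C1 through N6 to N2: C1 is doubly bonded to N6, N6 is doubly bonded to N2, and the formal charges are positive on N6 and negative on N2. The alkene is a terminal one, with C3 doubly bonded to the methylene end C7. The right side holds one molecule, a neutral pyrazoline. Two bonds form: C1-C3 joins the diazo carbon to the substituted alkene carbon, and N2-C7 joins the terminal nitrogen to the methylene end. No bond between two atoms is lost outright as drawn; C1-N6 drops to a single bond, and C3-C7 drops to a single bond. The new ring has five members, C1, C3, C7, N2 and N6, and its one double bond lies between N2 and N6. C1 bears an acetyl group and one hydrogen, and C3 bears a methyl and an ethyl group. In the product, C1 and C3 are stereocentres, each drawn with a defined configuration. A single level serves throughout, B3LYP-D3(BJ)/def2-SVP in the gas phase, for geometries and harmonic frequencies too; in this class two molecules become one; both reaction energies are taken between the separate, relaxed molecules of the two sides, the reactant side's energy being taken off the product side's; 298.15 K, every species an ideal gas at 1 atm. A correction of +18.9 kcal/mol leads from this step's reaction energy of -24.4 kcal/mol in electronic energy to -5.5 kcal/mol in free energy. By itself the entropy term is +15.7 kcal/mol: of two molecules' translation and rotation only one molecule's is left in the product; beside the entropy term stands +3.2 kcal/mol of zero-point energy and thermal enthalpy. Over 22,021 computed steps of every class in which two molecules become one (up to 28 non-hydrogen atoms), +18.1 kcal/mol is the median correction, and from +16.1 kcal/mol to +19.7 kcal/mol lie four in five; for a step whose class is not counted, that gives: electronic reaction energy plus 18.1 kcal/mol, margin 2.0 kcal/mol. That margin comes from the classes counted, most of them cycloadditions, and does not hold for every class: many steps that join two molecules add only about 15 kcal/mol. In this class by itself 719 steps are counted: a median correction of +18.4 kcal/mol, with four in five from +17.2 kcal/mol to +19.5 kcal/mol; the step told here stands inside that range. On a further step of the class the estimate of the reaction energy in free energy is its electronic reaction energy plus 18.4 kcal/mol, give or take 1.2 kcal/mol (how far that range reaches from its median); neither margin says how accurate a reaction energy is at this level: each measures the spread of the correction. For this step the coarser estimate is -6.3 kcal/mol, the computed value -5.5 kcal/mol: 0.8 kcal/mol away, inside the coarser rule's margin of 2.0 kcal/mol. Worked with the class's median, -24.4 kcal/mol plus 18.4 kcal/mol comes to -6.0 kcal/mol, 0.5 kcal/mol from the computed -5.5 kcal/mol, inside the class's margin of 1.2 kcal/mol; the nearer estimate is the class's.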